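The question is how high the barrier is for `C(O)[C@]1(CCC[C@]2(C)[C@@H]1CCC1=C2[C@@H]2C[C@@H]([C:8](=[CH2:7])C2=O)C1)C.[CH2:9][N:2](C)C>>C[C@]12[C@@H]([C@@](CCC1)(C)CO)CCC1C[C@@H]3[C:8]([CH2:7][CH2:9][N:2](C)C)C([C@@H](C3)C2=1)=O`, and how long C7-C9 is at the saddle point. The forecaster could see the structures and the bonds that change; it could see no number from the calculation. In kind, the step is an addition of a carbon radical at the methylene end of an alkene that bears a carbonyl group.

In the substrate, C7 is a methylene carbon double-bonded to C8, and C8 is bonded to the ketone carbon. In the dimethylaminomethyl radical, the unpaired electron is drawn on C9, and C9 is bonded to N2, which bears two methyl groups. C7-C9 forms, C7-C8 turns into a single bond, and the product has its unpaired electron drawn on C8.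

The forecaster reasoned that the radical should be strongly nucleophilic because the nitrogen lone pair would raise the energy of its singly occupied orbital. It expected a very good polar match with the alkene, whose low-lying empty orbital should have a large coefficient at C7. The forecaster judged C7 to be an open terminal methylene. It reasoned that a carbon-carbon sigma bond replacing a pi bond should make the step strongly exothermic. The forecaster concluded that the transition state should therefore be early, with a long forming bond and little pyramidalization at C7. It expected the electronic barrier from the associated partners to be low. The forecaster reasoned that counting from those partners should spare the full bimolecular entropy penalty. It argued that the transition state should be more ordered than the floppy partners, and that stiffening soft modes should add a free-energy cost.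

Gas-phase free energy (low modes treated after Grimme, 298 K, 1 atm) is meant, measured from the two partners' complex. The origin of geometries and energies is OrbMol v2 (a neural network potential).

The calculation finds a 2.2 kcal/mol barrier. The blind guess of 5.0 kcal/mol for the barrier lies 2.8 kcal/mol over the calculated value. The step carries a -22.1 kcal/mol reaction energy, from start to end of the path. Just one starting arrangement and conformer of the partners was followed.

Now the geometry. The alkene bond shows C7-C8 of length 1.33 Å at the reactant end, C7-C8 measuring 1.35 Å at the saddle point and C7-C8 measuring 1.47 Å at the path's product end. The bond from nitrogen to the radical carbon shows an N2-C9 distance of 1.37 Å at the start of the path, N2-C9 measuring 1.36 Å at the transition state and N2-C9 measuring 1.45 Å at the path's end. The new bond appears with C7-C9 of length 1.55 Å at the path's product end and C7-C9 measuring 2.48 Å in the transition structure. The forecast of 2.40 Å for C7-C9 is 0.08 Å shorter than the calculated value. The potential imitates ωB97M-V with def2-TZVPD.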